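Exam question: trace the step `C[N+:9](=[CH2:3])[CH2-:4].COC(=O)O[CH:8]=[CH2:1]>>COC(=O)O[C@@H:8]1[CH2:4][N:9](C)[CH2:3][CH2:1]1` along its path, from the bonds that change to the energy of the whole step.

Answer: the ring of atoms in which the bonds change has five members, with C3, N9 and C4 coming from `C[N+:9](=[CH2:3])[CH2-:4]` and C8 and C1 coming from `COC(=O)O[CH:8]=[CH2:1]`. Read round, it runs C3, N9, C4, C8, C1 and back to C3. The step drawn here, read from left to right, is a 1,3-dipolar cycloaddition of an azomethine ylide to an alkene.

In the dipole, N9 is the middle atom. It bears a methyl group and a formal positive charge, and it is doubly bonded to C3, a methylene end. C4, the other carbon on N9, is a methylene end with a formal negative charge. In the alkene, C8 and C1 are the two carbons of the double bond. C8 bears the oxygen of the methoxycarbonyloxy group, and C1 is a methylene end with no substituent.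

Two bonds form: C3-C1 and C4-C8. C3-N9 drops to a single bond, and C1-C8 drops to a single bond. The drawn product, `COC(=O)O[C@H:8]1[CH2:1][CH2:3][N:9](C)[CH2:4]1`, is a saturated five-membered ring with N9 as its one nitrogen, still bearing its methyl group, and the formal charges of the dipole are gone. The methoxycarbonyloxy group stays outside this ring, on C8. The transition state of this path is endo.

Unless something else is named, barriers are counted from the complex of the two partners and given in electronic energy, in the gas phase, at B3LYP-D3(BJ)/def2-SVP. By bond order is meant the Wiberg bond order in the IAO basis, by charge the IAO charge.

The atoms to watch along the path are the pair C3 and C1 and the pair C4 and C8. At 1% of the stretch of the path in which the bonds change, the electronic energy at B3LYP-D3(BJ)/def2-SVP in the gas phase is 0.8 kcal/mol above the complex of the two partners, with C3-C1 at 2.83 Å (bond order 0.09), C4-C8 at 2.76 Å (0.10).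

Where does the transition state lie? The transition state is reached at 30% of the stretch of the path in which the bonds change.

How high is the barrier there? The calculation gives a 2.2 kcal/mol barrier at B3LYP-D3(BJ)/def2-SVP in the gas phase, in electronic energy, above the complex of the two partners. Beside it stands a 3.6 kcal/mol barrier at ωB97M-V/def2-TZVP//B3LYP-D3(BJ)/def2-SVP in the gas phase, in electronic energy, above the complex of the two partners.

How far have the bond changes come at that point? Judged by how far the bond changes have come at the transition state, 22% on average (under 40% early, over 60% late), the transition state is early; the per cent of the stretch says where it lies on the way, which is another measure. The path has a single stage.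

Turn now to C3-C1 and C4-C8 past the transition state. At 74% of the stretch of the path in which the bonds change, the electronic energy at B3LYP-D3(BJ)/def2-SVP in the gas phase is 21.6 kcal/mol below the complex of the two partners, with C3-C1 at 2.02 Å (bond order 0.78), C4-C8 at 1.92 Å (0.78). At 74% of that stretch the path is not yet at its end: the energy there lies 38.7 kcal/mol above the minimum at the product end of the path. The whole step has a -60.3 kcal/mol reaction energy at B3LYP-D3(BJ)/def2-SVP in the gas phase, in electronic energy, between the minima at the two ends of the path.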